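`C[Se@:3](=[O:4])[CH2:6][CH2:7]c1ccccc1F`

A methyl group, the doubly bonded oxygen O4 and a two-carbon chain sit on the selenium Se3 in `C[Se@:3](=[O:4])[CH2:6][CH2:7]c1ccccc1F>>C[Se:3][OH:4].Fc1ccccc1[CH:7]=[CH2:6]`. As drawn, from left to right, this step is a selenoxide syn elimination. The chain starts at C6, a methylene carbon bonded to Se3, and runs to C7, a methylene carbon that carries H7 and a benzene ring. On that ring, a fluorine stands ortho to the carbon bonded to C7. Se3 is drawn with a defined configuration, and the left side holds this one molecule. The right side holds two separate molecules. One is methylselenenic acid, with Se3 between the methyl group and O4. The other is ortho-fluorostyrene, whose vinyl group consists of C7, bonded to the ring, and C6, a terminal methylene end. On the product side H7-O4 is new, while H7-C7 and C6-Se3 are gone. C7-C6 rises to a double bond, and Se3-O4 drops to a single bond. At the transition state, Se3, O4, H7, C7 and C6 form a ring of five atoms. The geometries come from B3LYP-D3(BJ)/def2-SVP and stay the same at both levels; a reaction energy is the difference between the separate, relaxed molecules of the two sides; electronic energies in the gas phase are used throughout. From M06-2X/def2-TZVP to ωB97M-V/def2-TZVP this step's reaction energy goes from 2.1 kcal/mol to 3.2 kcal/mol; that is a shift of +1.1 kcal/mol. Over 99 counted steps of this class, the shift has a median of +1.0 kcal/mol, eight of ten from +0.6 kcal/mol to +1.4 kcal/mol; this step is among those counted and lies inside that span. For a further step in this class, the estimate of the reaction energy at ωB97M-V/def2-TZVP is the value at M06-2X/def2-TZVP plus 1.0 kcal/mol; the margin is 0.4 kcal/mol, that span's farthest reach from its median; the margin tells how well the one level can stand in for the other in this class, not how accurate either is. On this step: 2.1 kcal/mol plus 1.0 kcal/mol gives 3.1 kcal/mol; at ωB97M-V/def2-TZVP the calculation gives 3.2 kcal/mol, a gap of 0.1 kcal/mol, inside the margin.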